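`CNC(=O)[C@H:8]1[CH:9]=[CH:3][CH:2]=[CH:6]1`

Question: how high is the barrier for the shift of H8 from C8 to C6 in `CNC(=O)C1C=CC=C1`, and what does the transition state look like?

The forecaster could see the drawn structures, the bonds that change, the level and the medium; it saw no number of the calculation. The labelled reaction is `CNC(=O)[C@H:8]1[CH:9]=[CH:3][CH:2]=[CH:6]1>>CNC(=O)[C:8]1=[CH:9][CH:3]=[CH:2][CH2:6]1`. The reactant is a five-membered ring. Its saturated carbon C8 carries H8 and the methylamide group. The ring neighbours of C8 are C9 and C6. In the step H8-C8 breaks and H8-C6 forms. In the drawing C8-C9 rises to a double bond and C9-C3 drops to a single bond. Likewise C3-C2 rises to a double bond and C2-C6 drops to a single bond. In the product the amide group stands on a ring double bond.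

The forecaster pictured one cyclic transition state with the hydrogen bridging the two carbons. It reasoned that the amide would join in conjugation with the diene only in the product, so that the product should be the more stable side. The forecaster thought that the carbonyl group could also stabilise the carbon that the hydrogen is leaving in the transition state. The barrier was therefore expected a little below the usual value for such ring shifts. The forecaster reasoned that the stabilised product should keep the bond to C8 somewhat shorter than the bond to C6. The geometry was still expected to be close to symmetric, so the forecaster judged the position to be central.

Now the optimised saddle point, in which the amide carbonyl group is s-trans to the double bond forming beside it. It has a single imaginary frequency of 1120i cm-1. The breaking bond starts with H8-C8 measuring 1.10 Å at the reactant end of the path, and the saddle point has H8-C8 measuring 1.29 Å at the transition state. On this length, the forecast of 1.36 Å for H8-C8 is 0.07 Å longer than the calculated value and counts as a hit. For the forming bond the calculation finds H8-C6 measuring 1.33 Å. The forecast of 1.42 Å for H8-C6 is 0.09 Å longer than the calculated value and counts as a hit.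

How far have the two bonds come? A convention is needed here: charges are IAO charges and bond orders are Wiberg bond orders in the IAO basis, at B3LYP-D3(BJ)/def2-SVP. By this count H8-C8 has made 50% of its change in bond order at the transition state, and H8-C6 has made 44% of its change in bond order. Moreover, on average the two forming and breaking bonds stand at 47% of their change in bond order. As to the place of the saddle point on the path, the blind forecast that the transition state would be central holds: the transition state is central.

The height remains. For the energies, barriers are counted from the reactant at its lowest located minimum; unless something else is named they are given in free energy (harmonic, 1 atm), in the gas phase, at ωB97M-V/def2-TZVP//B3LYP-D3(BJ)/def2-SVP. The climb comes out as a 21.9 kcal/mol barrier in free energy (harmonic, 1 atm) above the reactant at its lowest located minimum at ωB97M-V/def2-TZVP//B3LYP-D3(BJ)/def2-SVP in the gas phase. Against this number, the blind forecast of 24.0 kcal/mol for the barrier in free energy (harmonic, 1 atm) above the reactant at its lowest located minimum at ωB97M-V/def2-TZVP//B3LYP-D3(BJ)/def2-SVP in the gas phase lies 2.1 kcal/mol over the calculated value.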